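`N#C[c:4]1[cH:3][cH:9]o[cH:5]1.C[C:6](c1ncco1)=[S:7]>>C[C@@:6]1(c2ncco2)[C@@H:5]2O[C@@H:9]([CH:3]=[C:4]2C#N)[S:7]1`

`Br[c:4]1[cH:3][cH:9]o[cH:5]1.C[C:6](c1ncco1)=[S:7]>>C[C@@:6]1(c2ncco2)[C@@H:5]2O[C@@H:9]([CH:3]=[C:4]2Br)[S:7]1`

As drawn, from left to right, either reaction is a hetero-Diels-Alder reaction of a diene with a thiocarbonyl compound.

One swap separates the two structures: the group on C4 of the furan is a cyano group in the cyano member and a bromine atom in the bromo member. The rest of the drawing is shared, atom labels included. The furan is the diene. Its ring runs C5, C4, C3, C9 and the ring oxygen, which links C9 back to C5. The partner is a thioketone: C6 is double-bonded to S7 and carries a methyl group and an oxazole ring, attached through the ring carbon between its nitrogen and oxygen.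

Two bonds form, C5-C6 and C9-S7, and no bond breaks. C5-C4 drops to a single bond. C3-C9 drops to a single bond. C4-C3 rises to a double bond. C6-S7 drops to a single bond.

Where the swapped group sits: C4 forms no new bond itself, but it is directly bonded to C5, which does. The group is therefore next to a bond-forming atom, and it remains on C4 in the product.

Each product is a bridged bicycle: a new ring of six atoms, C5, C6, S7, C9, C3 and C4, spanned by the oxygen between C5 and C9. C6 ends up carrying S7, C5, the methyl group and the oxazole ring.

At 1.0 kcal/mol or less a gap counts as too close to call; the numbers compared are electronic energies at B3LYP-D3(BJ)/def2-SVP; both members' barriers are counted from the separated molecules; the energies in both media rest on the geometries optimised in the gas phase. The members are compared by their exo transition states, and the endo ones are left out.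

In the gas phase the calculation gives 9.6 kcal/mol for the cyano member and 8.1 kcal/mol for the bromo member; between the two lies a gap of 1.5 kcal/mol, the bromo member being the lower.

In a conductor-like polarizable continuum model of acetonitrile one finds a barrier of 10.2 kcal/mol for the cyano member and of 8.1 kcal/mol for the bromo member: the two lie 2.1 kcal/mol apart, and the bromo member has the lower barrier.

From the gas phase to the conductor-like model of acetonitrile the cyano member's barrier moves by +0.6 kcal/mol and the bromo member's by 0.0 kcal/mol; taken as the bromo member's barrier less the cyano member's, the gap is -1.5 kcal/mol in the gas phase and -2.1 kcal/mol in the conductor-like model of acetonitrile, a move of 0.6 kcal/mol.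

Among 80 counted pairs that 107 reactions of the class form, a gap moves by 0.4 kcal/mol in the median where a barrier moves by 0.8 kcal/mol (sizes alone), and by 0.7 kcal/mol or less in eight pairs of ten; of the 57 pairs whose gap is called in the gas phase, the order in the conductor-like model of acetonitrile is the same in 55, the reverse in none and too close to call in 2; this pair is among those counted.

Where a further pair of the class comes in, the gap in the gas phase carries over to the conductor-like model of acetonitrile as it is, within 0.7 kcal/mol in eight cases of ten; a barrier by itself moves by 0.8 kcal/mol in the median, at least twice as far as a gap (0.4 kcal/mol); these numbers are on the change of medium alone, not on how true the continuum model is.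

Here the gap moves by 0.6 kcal/mol, which is within the allowance of 0.7 kcal/mol; the bromo member has the lower barrier in the gas phase and in the conductor-like model of acetonitrile alike: the order holds.

How often such an estimate holds was counted on some computed cases of the class; for further cases it may hold less often.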